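Look at what sits on the reacting atoms here, a methylamino group on a carbonyl carbon and, next to it, a carbodiimide unit: `C[NH:4][C:1](=O)[N:2]=[C:7]=N>>[H]/N=[C:7](\[N:2]=[C:1]=O)[NH:4]C`. The bonds that change in this step: a carbon-nitrogen bond forms, a carbon-nitrogen bond breaks, a carbon-nitrogen single bond becomes a double bond and a carbon-nitrogen double bond becomes a single bond; the members of its class, steps that start from one molecule, drawn from a public data set and recomputed here, share this pattern. Of a structure only the changing bonds, and which of them have an atom in common, decide on membership; 10 non-hydrogen atoms is the largest member's size.

What exactly sits where? C1 carries the oxygen of the carbonyl group, N4 and N2. N4 bears the methyl group and one hydrogen. N2 is double-bonded to C7, and C7 is double-bonded in turn to an end nitrogen with one hydrogen, so C7 bears no hydrogen of its own and has N2 and that end nitrogen as its two neighbours. Which bonds change between these labelled atoms? The bond N4-C1 breaks, and a new bond N4-C7 forms. N2-C7 drops to a single bond, and C1-N2 rises to a double bond. At the saddle point the reacting atoms N4, C1, N2 and C7 form a ring of four atoms. And what is new in the product? C1 now bears N2 and the oxygen as an isocyanate group, and C7 now bears three nitrogens: N4, N2 and the end nitrogen.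

One level throughout, B3LYP-D3(BJ)/def2-SVP, gas phase, geometries and harmonic frequencies included; in this class one molecule passes through the saddle point; each barrier is taken from the minimum at the reactant end of the path. Vibrations keep half a quantum each even at absolute zero: the zero-point energy; its change on the way to the saddle point goes into the barrier. This step's barrier goes from 34.3 kcal/mol in electronic energy to 33.6 kcal/mol with zero-point energy: by -0.7 kcal/mol. Counted over 99 of the class's steps, the correction has a median of -1.6 kcal/mol; the middle four fifths reach from -2.5 kcal/mol to -0.8 kcal/mol; the step told here lies over that range. The rule to carry over: electronic barrier less 1.6 kcal/mol gives the barrier with zero-point energy, within 0.9 kcal/mol for at least four in five counted steps. What the median correction gives here, 32.7 kcal/mol, misses the computed 33.6 kcal/mol by 0.9 kcal/mol: inside the margin; the margin is the longer of that range's two sides from the median, so a step beyond the end nearer the median can still lie inside it.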